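For `C[C@@H]1C[C@@H]1[C@@H:1](C)[OH:3]>>C[C@@H]1C[C@@H]1[C:1](C)=[O:3].[H][H]`, in which H1-H3 has to form and C1-H1 and O3-H3 have to break, what is the barrier in each of two kinds of calculation, where does this step stand among its like, and what is to be allowed for on a next step of the same kind?

The steps classed with this one are steps that start from one molecule, taken from two public data sets and computed anew; they share one pattern of bonds with it: a hydrogen-hydrogen bond forms, a carbon-hydrogen bond breaks, a hydrogen-oxygen bond breaks and a carbon-oxygen single bond becomes a double bond. Membership goes by the changing bonds and by which of them share an atom, not by what else the molecule bears; the largest member has 9 non-hydrogen atoms.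

The reactant is a secondary alcohol carried on a three-membered carbon ring. C1 bears H1, O3, a methyl group and one carbon of that cyclopropane ring, and it is a stereocentre as drawn. O3 is a hydroxyl oxygen, bonded to C1 and H3 alone. The ring carbon on C1 is a stereocentre too, and so is the ring carbon next to it, which bears a second methyl group; the third ring carbon is a methylene. The two hydrogens that have to pair stand on neighbouring atoms, H1 on C1 and H3 on O3. At the saddle point the reacting atoms C1, O3, H3 and H1 form a ring of four atoms. The products are the methyl ketone `C[C:1](=[O:3])[C@H]1C[C@H]1C` and molecular hydrogen, `[H][H]`. What is new in the ketone is the carbonyl group: C1-O3 rises to a double bond, O3 is bonded to C1 alone, and C1 now bears O3, the methyl group and the ring carbon.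

Gas phase, electronic energies, barriers from the minimum at the reactant end of the path; the geometries come from B3LYP-D3(BJ)/def2-SVP. The barrier of this step: 87.2 kcal/mol at B3LYP-D3(BJ)/def2-SVP; 89.8 kcal/mol at ωB97M-V/def2-TZVP; the move, +2.6 kcal/mol. For that change the class's median is +2.6 kcal/mol over 106 steps computed alike; eight of ten lie between +1.9 kcal/mol and +5.4 kcal/mol; this step lies inside that span. Here the allowance outweighs the class's median move, +2.6 kcal/mol; the barrier at ωB97M-V/def2-TZVP of a next step computed alike is estimated by its barrier at B3LYP-D3(BJ)/def2-SVP with the class's median added, give or take 2.8 kcal/mol: in the class itself that held for eight of ten or more of the steps. With nothing added this step's barriers at B3LYP-D3(BJ)/def2-SVP and at ωB97M-V/def2-TZVP lie 2.6 kcal/mol apart; adding the median gives 89.8 kcal/mol and leaves 0.0 kcal/mol: within the allowance. The 106 steps counted include this step.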